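`C1C[CH:4]([C:6](=[O:5])[N-:2][Br:9])C1`

Start with the drawing, as I would with any new substrate. The ring is a four-membered carbon ring with one substituent. C4 is the ring carbon that bears it, and its two ring neighbours are plain methylene carbons. On C4 sits C6, a carbonyl carbon with O5 as its oxygen. The other group on C6 is N2, which carries the negative charge as drawn, and on N2 sits Br9. The reaction as drawn is `C1C[CH:4]([C:6](=[O:5])[N-:2][Br:9])C1>>C1C[CH:4]([N:2]=[C:6]=[O:5])C1.[Br-:9]`. As drawn, from left to right, this step is a Hofmann rearrangement of an N-haloamide anion to an isocyanate and a halide ion.

Reading the two sides against each other, one bond forms and two break: C4-N2 forms, while C4-C6 and N2-Br9 break. On the right, C4 is tied to N2, N2 is tied to C6 by a double bond, and C6 is tied to O5 by a double bond. Br9 stands alone as the bromide ion. The ring carbon changes partner, from carbon to nitrogen, and the four-membered ring is there on both sides of the drawing.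

Now the ground rules for the numbers. Energies are given in electronic energy at B3LYP-D3(BJ)/ma-def2-SVP (with p functions on hydrogen) in a conductor-like polarizable continuum model of water, unless something else is named, and a barrier is counted from the minimum at the reactant end of the path; the geometries were optimised in that medium too. Throughout, bond orders are Wiberg bond orders in the IAO basis.

Where on the way does the transition state lie? The transition state comes at 40% of the stretch of the path in which the bonds change. Look at C4-N2, C4-C6 and N2-Br9 at that spot: 40% into the stretch of the path in which the bonds change, the electronic energy at B3LYP-D3(BJ)/ma-def2-SVP (with p functions on hydrogen) in a conductor-like polarizable continuum model of water stands at 14.0 kcal/mol above the minimum at the reactant end of the path; C4-N2 is 2.09 Å long (bond order 0.25), C4-C6 is 1.72 Å long (0.58), N2-Br9 is 2.62 Å long (0.28).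

How high is that climb? It comes out as a barrier of 14.0 kcal/mol in electronic energy above the minimum at the reactant end of the path at B3LYP-D3(BJ)/ma-def2-SVP (with p functions on hydrogen) in a conductor-like polarizable continuum model of water. Right beside it stands a barrier of 17.4 kcal/mol in electronic energy above the minimum at the reactant end of the path at ωB97M-V/def2-TZVP//B3LYP-D3(BJ)/ma-def2-SVP (with p functions on hydrogen) in a conductor-like polarizable continuum model of water.

How far have the three bonds come at the top, taken as a group? The three forming and breaking bonds have made 44% of their change in bond order at the transition state, on average: by that measure (under 40% early, over 60% late) it is central; where it lies on the way, in per cent of the stretch, is another measure.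

Of the three, which has moved furthest at the transition state? At the transition state, C4-N2 is less advanced than N2-Br9, and at the transition state, C4-C6 is less advanced than N2-Br9.

Do the bonds change together or one after the other? Along the path C4-N2 lags behind N2-Br9. Bond by bond, N2-Br9 is half changed at 32% of the stretch of the path in which the bonds change, C4-C6 is half changed at 47% of that stretch and C4-N2 is half changed at 61% of that stretch. The path has a single stage.

Next, take N2 and its partners C4 and Br9 again, on the far side of the top: 74% into the stretch of the path in which the bonds change, the electronic energy at B3LYP-D3(BJ)/ma-def2-SVP (with p functions on hydrogen) in a conductor-like polarizable continuum model of water stands at 8.7 kcal/mol below the minimum at the reactant end of the path; C4-N2 is 1.75 Å long (bond order 0.67), C4-C6 is 2.05 Å long (0.14), N2-Br9 is 3.01 Å long (0.01). The point at 74% of that stretch is not the path's end: its energy stands 35.4 kcal/mol above the minimum at the product end of the path. The step as a whole carries a reaction energy of -44.1 kcal/mol in electronic energy between the minima at the two ends of the path at B3LYP-D3(BJ)/ma-def2-SVP (with p functions on hydrogen) in a conductor-like polarizable continuum model of water.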